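How far has each of the changing bonds come at the saddle point when a cyclobutanol ring opens to an aldehyde?

I read the structures before anything else. The reactant is `C[C@H]1[C@@H](O)[CH2:3][C@H:4]1[OH:6]`. It is a four-membered carbon ring. C4 carries the hydroxyl group, made of O6 and H6. C3 is the ring methylene next to C4. The other two ring carbons bear a methyl group and a second hydroxyl group. The product is `C[C@@H]([C@@H](O)[CH3:3])[CH:4]=[O:6]`. It is an open chain. C4 is now the aldehyde carbon, and C3 is a methyl group that holds the former H6.

I list the changes. C3-C4 breaks. O6-H6 breaks. C3-H6 forms. C4-O6 rises to a double bond. The second hydroxyl group and the ring methyl group are bonded the same on both sides, and I leave them alone.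

The reacting atoms are C3, C4, O6 and H6. They form a ring of four atoms at the transition state. H6 has to reach C3 across that ring. What do the distances look like there?

The energies at ωB97X-D3/def2-TZVP are electronic energies in the gas phase, each side as the set optimised it: the energies and the saddle point come from the data set of Grambow, Pattanaik and Green, which checked that the motion of the imaginary mode fits the bonds that change and reports no path followed down from the saddle point. Ours, at B3LYP-D3(BJ)/def2-SVP on the set's geometries, are the bond orders (Wiberg, IAO basis), the IAO charges and any energy named at that level.

I begin with the reference lengths. The optimised structures have O6-H6 measuring 0.96 Å in the reactant and C3-C4 measuring 1.53 Å. For the new bond I note C3-H6 measuring 1.09 Å in the product. The saddle point shows lengths of 1.44 Å for C3-H6 and 1.32 Å for O6-H6 and 1.88 Å for C3-C4 at the transition state.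

Is H6 held by either partner? I find an O6-H6 bond order of 0.25 beside a C3-H6 bond order of 0.25. On the shares of change: O6-H6 has made 71% of its change in bond order, and C3-H6 has made 25% of its change in bond order. I commit to this: at the transition state, O6-H6 is further along than C3-H6.

Now the ring bond. Here C3-C4 has made 52% of its change in bond order at the transition state. Against the new bond, C3-C4 is further along than C3-H6 at the transition state.

What about the carbonyl? The calculation gives a C4-O6 bond order of 1.15 at the transition state.

Where does charge collect on C3, which has neither partner firmly? I set C3 with a charge of -0.28 e in the reactant next to C3 with a charge of -0.45 e at the transition state.

Which side does the saddle point look like? As a whole, on average the three forming and breaking bonds stand at 50% of their change in bond order, and this is a central transition state.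

Now the energies. How high is the climb? The computed result is a barrier above the reactant that comes to 76.2 kcal/mol. How do the two sides compare? Ring opening comes with a reaction energy of -13.4 kcal/mol. The way back faces a reverse barrier of 89.5 kcal/mol above the product.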